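`CC[C:1]#[N+:8][C-:2](C)[C:6](C)=[O:7]`

A: C1-O7 has to form in `CC[C:1]#[N+:8][C-:2](C)[C:6](C)=[O:7]>>CC[c:1]1[n:8][c:2](C)[c:6](C)[o:7]1`, and no bond is drawn as breaking.

B: What else is redrawn between the two sides?

A: C6-O7 drops to a single bond and C2-C6 rises to a double bond. C1-N8 is drawn triple on the left and stands in the ring on the right.

B: The step drawn here, read from left to right, is a ring closure of a C-acyl nitrile ylide to an oxazole.

A: The ring of the product has five atoms.

B: Which groups sit on the atoms involved?

A: C1 carries an ethyl group and is otherwise bonded to N8 alone. C2 carries a methyl group and C6 carries another. The drawing puts a formal positive charge on N8 and a formal negative charge on C2.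

B: How close do C1 and O7 get at the saddle point?

A: The computed path has C1-O7 measuring 2.47 Å at the transition state, against C1-O7 measuring 1.36 Å at the product end of the path.

B: And how far has the new bond come in terms of bond order?

A: The bond orders are of Wiberg's kind, in the IAO basis and the charges are IAO charges, at B3LYP-D3(BJ)/def2-SVP. On that measure there is a bond order of 0.18 for C1-O7 at the transition state, and C1-O7 has covered 11% of the way to its product bond order.

B: What about C2-C6, C1-N8 and C6-O7?

A: The computed structure carries a bond order of 1.16 for C2-C6, a bond order of 2.10 for C1-N8 and a bond order of 1.65 for C6-O7.

B: Does charge shift on the two ends of the new bond on the way there?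

A: The calculation places a charge of 0.04 e on C1 at the reactant end of the path and a charge of 0.12 e on C1 at the transition state. Beside them stand a charge of -0.46 e on O7 at the reactant end of the path and a charge of -0.47 e on O7 at the transition state.

B: Where does the saddle point lie between the two ends of the path?

A: The saddle point is early.

B: How high is it, then?

A: Unless something else is named, an energy here is an electronic energy at ωB97M-V/def2-TZVP on geometries from B3LYP-D3(BJ)/def2-SVP in the gas phase and a barrier is counted from the reactant at its lowest located minimum. The climb comes out as a barrier of 1.5 kcal/mol in electronic energy above the reactant at its lowest located minimum at ωB97M-V/def2-TZVP//B3LYP-D3(BJ)/def2-SVP in the gas phase.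

B: And where does the step end?

A: It ends with a -50.9 kcal/mol reaction energy in electronic energy between the reactant and the product, each at its lowest located minimum at ωB97M-V/def2-TZVP//B3LYP-D3(BJ)/def2-SVP in the gas phase.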